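Notes for later: one saddle point, several levels.

Start with what sits at the reacting atoms. In the six-membered ring of `[cH:4]1[cH:11][cH:7][n:10][n:6][cH:9]1`, the carbons C7 and C9 each carry one hydrogen and each stand directly next to a ring nitrogen: N10 on C7, N6 on C9. Those two nitrogens are bonded to each other. C4 and C11 are the other two ring carbons, each with one hydrogen, and they link C9 to C7 on the other side of the ring. In `[CH2:8]=[CH:1]Cc1ccccc1`, the alkene carbon C1 carries a methylene with a phenyl ring on it, the benzyl group, and C8 is a plain methylene end.

The whole step as drawn: `[cH:4]1[cH:11][cH:7][n:10][n:6][cH:9]1.c1ccc(C[CH:1]=[CH2:8])cc1>>c1ccc(C[C@@H:1]2[C@H:9]3[CH:4]=[CH:11][C@H:7]([N:10]=[N:6]3)[CH2:8]2)cc1`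

The step drawn here, read from left to right, is a Diels-Alder reaction of an azine with an alkene.

Reading the two sides, C7-C8 forms and C9-C1 forms, so C7 gets the methylene end and C9 gets the carbon with the benzyl group. C8-C1 drops to a single bond. N10-N6 rises to a double bond, and so does C4-C11. Both nitrogens stay in the product, N10 still on C7 and N6 still on C9. C1, C7 and C9 are drawn as stereocentres in the product.

The saddle point and the minima on both sides were optimised at B3LYP-D3(BJ)/def2-SVP, and every other level here is a single point on those geometries. What does each other level do to the barrier, and by how much? What is the reaction energy at each level?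

Convention for these notes: what follows is electronic energy at B3LYP-D3(BJ)/def2-SVP in the gas phase wherever nothing else is named, with each barrier counted from the separated molecules.

Take the levels one functional after another, and within each functional one basis set after another. First, going from B3LYP-D3(BJ)/def2-SVP to B3LYP-D3(BJ)/6-31G(d)//B3LYP-D3(BJ)/def2-SVP, in electronic energy in the gas phase, moves the barrier, counted from the separated molecules, by 0.5 kcal/mol, which counts as about the same. Same functional name, other basis set: going from B3LYP-D3(BJ)/def2-SVP to B3LYP-D3(BJ)/def2-TZVP//B3LYP-D3(BJ)/def2-SVP, in electronic energy in the gas phase, raises the barrier, counted from the separated molecules, by 4.2 kcal/mol.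

Now the second functional, again with two basis sets. Here, going from B3LYP-D3(BJ)/def2-SVP to M06-2X/6-31G(d)//B3LYP-D3(BJ)/def2-SVP, in electronic energy in the gas phase, moves the barrier, counted from the separated molecules, by 0.4 kcal/mol, which counts as about the same. Then, going from B3LYP-D3(BJ)/def2-SVP to M06-2X/def2-TZVP//B3LYP-D3(BJ)/def2-SVP, in electronic energy in the gas phase, raises the barrier, counted from the separated molecules, by 3.4 kcal/mol.

The third functional comes with one level. Finally, going from B3LYP-D3(BJ)/def2-SVP to PBE0-D3(BJ)/def2-SVP//B3LYP-D3(BJ)/def2-SVP, in electronic energy in the gas phase, lowers the barrier, counted from the separated molecules, by 3.7 kcal/mol.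

For the barriers themselves, in the same order of levels, on the geometries optimised at B3LYP-D3(BJ)/def2-SVP, the saddle point's and those of the minima on both sides, the barrier in electronic energy above the separated molecules in the gas phase comes to 21.0 kcal/mol at B3LYP-D3(BJ)/def2-SVP, 20.5 kcal/mol at B3LYP-D3(BJ)/6-31G(d), 25.2 kcal/mol at B3LYP-D3(BJ)/def2-TZVP, 20.6 kcal/mol at M06-2X/6-31G(d), 24.4 kcal/mol at M06-2X/def2-TZVP and 17.3 kcal/mol at PBE0-D3(BJ)/def2-SVP.

Now the two ends of the step, in the same order again. The calculation places the product side at a reaction energy of -10.7 kcal/mol in electronic energy between the separate, relaxed molecules of the two sides at B3LYP-D3(BJ)/def2-SVP in the gas phase. Next comes a reaction energy of -11.5 kcal/mol in electronic energy between the separate, relaxed molecules of the two sides at B3LYP-D3(BJ)/6-31G(d)//B3LYP-D3(BJ)/def2-SVP in the gas phase. After that stands a reaction energy of -4.7 kcal/mol in electronic energy between the separate, relaxed molecules of the two sides at B3LYP-D3(BJ)/def2-TZVP//B3LYP-D3(BJ)/def2-SVP in the gas phase. The second functional gives a reaction energy of -17.1 kcal/mol in electronic energy between the separate, relaxed molecules of the two sides at M06-2X/6-31G(d)//B3LYP-D3(BJ)/def2-SVP in the gas phase, and then a reaction energy of -11.4 kcal/mol in electronic energy between the separate, relaxed molecules of the two sides at M06-2X/def2-TZVP//B3LYP-D3(BJ)/def2-SVP in the gas phase. The third functional gives a reaction energy of -20.2 kcal/mol in electronic energy between the separate, relaxed molecules of the two sides at PBE0-D3(BJ)/def2-SVP//B3LYP-D3(BJ)/def2-SVP in the gas phase.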